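I begin with what the forecaster could see. It had the structures of this step, the bonds that change, the level and the medium. It had no number from the calculation. I write the step down as drawn: `CC[C@@:9]1(C2CCCC2)[CH2:3][C:2](=O)[O:1]1>>CC[C:9](C1CCCC1)=[CH2:3].O=[C:2]=[O:1]`.

As drawn, from left to right, this step is a loss of carbon dioxide from a beta-lactone ([2+2] cycloreversion to an alkene).

I read the reactant slowly. The drawn reactant holds a four-membered ring. Its ring atoms are C9, C3, C2 and O1. C9 bears an ethyl group and a cyclopentyl group. C3 is a methylene. C2 is the carbonyl carbon, and it is joined to O1, so the ring closes through oxygen. Now the product side. Two bonds break: C3-C2 and C9-O1. C3-C9 rises to a double bond, which gives an alkene with a methylene end. O1-C2 rises to a double bond, and those two atoms leave as part of carbon dioxide. That is everything the drawing gives me.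

Now I follow the forecaster. The forecaster reasoned that stretching C9-O1 would build positive charge on C9. It reasoned that the two alkyl groups on C9 would stabilise that charge. The forecaster thought the departing oxygen would belong to a carboxylate-like fragment, and that this fragment would carry the matching negative charge comfortably. C3 was expected to give no help, being a plain methylene. The forecaster concluded that C9-O1 would stretch further than C3-C2, and that C3-C2 would lag. It guessed one length for each of these bonds.

The barrier came next in that reasoning. The forecaster reasoned that the price of the step would be the loosening of two strong bonds at once. It took the ring without substituents as the reference, and it expected the two alkyl groups on C9 to reduce that reference height. The forecaster guessed one figure for the barrier from there. Its last thought concerned the place of the transition state. The forecaster reasoned that both bonds would be stretched past their equilibrium lengths at that point, and that the fragments would still be unseparated. It concluded that the transition state would stand in the middle of the path.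

I leave the forecast there and go to the height of the step. The level is ωB97M-V/def2-TZVP//B3LYP-D3(BJ)/def2-SVP in the gas phase and the energies are given in enthalpy, unless something else is named; a barrier is counted from the reactant at its lowest located minimum. The calculation gives a barrier of 34.6 kcal/mol in enthalpy above the reactant at its lowest located minimum at ωB97M-V/def2-TZVP//B3LYP-D3(BJ)/def2-SVP in the gas phase. The blind forecast of 33.0 kcal/mol for the barrier in enthalpy above the reactant at its lowest located minimum at ωB97M-V/def2-TZVP//B3LYP-D3(BJ)/def2-SVP in the gas phase was 1.6 kcal/mol too low, which counts as a hit.

I also want the balance of the whole step. It comes out as a reaction energy of -5.5 kcal/mol in enthalpy between the separate, relaxed molecules of the two sides at ωB97M-V/def2-TZVP//B3LYP-D3(BJ)/def2-SVP in the gas phase.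

Next, the saddle point itself. The optimised structure has a single imaginary frequency of 680i cm-1. How many stages does the path have? The path runs in one stage.

I take the carbon-carbon bond of the ring now. Its path opens with C3-C2 at 1.52 Å at the reactant end of the path and arrives at C3-C2 at 1.75 Å at the transition state. The forecast of 1.95 Å for C3-C2 was 0.20 Å too long.

The carbon-oxygen bond of the ring is my next stop. Here the path opens with C9-O1 at 1.49 Å at the reactant end of the path and arrives at C9-O1 at 2.23 Å at the transition state. The forecast of 2.15 Å for C9-O1 was 0.08 Å too short, which counts as a hit.

The motion over the saddle point is worth a look. C3-C2 makes up 68% of the stretching of the two breaking bonds in the imaginary mode. C9-O1 makes up 32% of the stretching of the two breaking bonds in the imaginary mode.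

One more measure remains. Bond orders are Wiberg bond orders in the IAO basis and charges are IAO charges, at B3LYP-D3(BJ)/def2-SVP. At the saddle point I find C3-C2 with a bond order of 0.61 at the transition state and C9-O1 with a bond order of 0.15. Beside them stand C3-C9 with a bond order of 1.23 and O1-C2 with a bond order of 1.48.

Now I put those values on a scale. C3-C2 has made 36% of its change in bond order. C9-O1 has made 83% of its change in bond order. The two breaking bonds have made 60% of their change in bond order on average. The calculation also assigns a synchronicity of 0.61 at the transition state.

As to its place on the path, the blind forecast that the transition state would be central holds: the transition state is central.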